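Which bonds have to be made and broken when `CC(=O)OCC[c:4]1[n:9][n:8][n:7](C)[n:3]1>>CC(=O)OCC[C:4]#[N+:3][N-:7]C.[N:9]#[N:8]` is read from left to right?

As drawn, from left to right, this step is a loss of dinitrogen from a 2,5-disubstituted tetrazole to a nitrile imine.

C4-N9 and N7-N8 are the two bonds that break. No two atoms that were apart become bonded, so the step makes no new connection between atoms. The other two bonds that change, C4-N3 and N8-N9, each join atoms that are already neighbours on the left, and each is drawn as a triple bond on the right.

Now take the left side slowly. The molecule `CC(=O)OCC[c:4]1[n:9][n:8][n:7](C)[n:3]1` holds a five-membered ring of one carbon and four nitrogens. Going round it, C4 is joined to N9, N9 to N8, N8 to N7, N7 to N3, and N3 back to C4. Two ring atoms carry substituents. C4 holds a side chain of two methylene groups that ends at the oxygen of an acetate ester, and N7 holds a methyl group. N3, N8 and N9 carry nothing beyond their ring neighbours. The ester group stands at the far end of the side chain, and none of its bonds are among those that change.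

Cutting the two breaking bonds divides the ring into two parts, with N8 and N9 in one and C4, N3 and N7 in the other. The first part is dinitrogen, `N#N`. The second part is the open chain `CC(=O)OCC[C:4]#[N+:3][N-:7]C`, in which the new triple bond runs from C4, still holding its side chain, to N3, which bears a formal positive charge, and N7, still methylated, bears a formal negative charge.

Both barriers count from the reactant at its lowest located minimum, at B3LYP-D3(BJ)/def2-SVP in the gas phase, with geometries and harmonic frequencies of that level; in this class one molecule passes through the saddle point. Vibrations keep half a quantum each even at absolute zero: the zero-point energy; its change on the way to the saddle point goes into the barrier. This reaction's barrier: 45.6 kcal/mol in electronic energy, 41.7 kcal/mol with zero-point energy; the correction is -3.9 kcal/mol. Over 197 counted reactions of the class: a median of -3.7 kcal/mol, -3.9 kcal/mol to -3.6 kcal/mol for four in five. For a further reaction of the class: its electronic barrier less 3.7 kcal/mol, margin 0.2 kcal/mol: enough in at least four of five counted reactions. What the median correction gives here, 41.9 kcal/mol, misses the computed 41.7 kcal/mol by 0.2 kcal/mol: inside the margin.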